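`CC[CH:3]=[N+:4]=[N-:6].O=C(C(F)(F)F)[C:9]1=[CH:8]CCC1`

Two new bonds have to be made, C3-C8 and N6-C9, in `CC[CH:3]=[N+:4]=[N-:6].O=C(C(F)(F)F)[C:9]1=[CH:8]CCC1>>CC[C@@H:3]1[N:4]=[N:6][C@@:9]2(C(=O)C(F)(F)F)CCC[C@@H:8]12`. The step drawn here, read from left to right, is a 1,3-dipolar cycloaddition of a diazo compound to an alkene. On the left stands the diazo compound: C3 carries an ethyl group and one hydrogen, and the chain runs on through N4 to the terminal N6. The other molecule is a five-membered carbon ring with the double bond C8-C9, where C9 bears a carbonyl group that ends in a trifluoromethyl group and C8 bears one hydrogen. C3 ends up joined to C8, and N6 to C9. C3-N4 drops to a single bond. C8-C9 drops to a single bond. C3, N4, N6, C9 and C8 then make up a new five-membered ring that shares C8-C9 with the carbon ring, so the drawn product is a fused pair of five-membered rings with a double bond between N4 and N6. The ethyl group stays on C3 and the carbonyl group stays on C9.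

Before any number, the ground rules. Here the level is B3LYP-D3(BJ)/def2-SVP in the gas phase, energies are told in electronic energy and a barrier is measured from the complex of the two partners, save where something else is named. Bond orders are Wiberg bond orders in the IAO basis and charges are IAO charges.

The atoms to look at along the path are C3 and C8, then N6 and C9. In the calculation, 25% of the way along the stretch of the path in which the bonds change, the electronic energy at B3LYP-D3(BJ)/def2-SVP in the gas phase lies 7.4 kcal/mol above the complex of the two partners; C3-C8 measures 2.21 Å (bond order 0.32), N6-C9 measures 2.60 Å (0.12). Where does the transition state lie? The transition state lies at 30% of the stretch of the path in which the bonds change. How high is it? The calculation gives a barrier of 7.6 kcal/mol at B3LYP-D3(BJ)/def2-SVP in the gas phase, in electronic energy, above the complex of the two partners. Beside it stands a barrier of 9.3 kcal/mol at ωB97M-V/def2-TZVP//B3LYP-D3(BJ)/def2-SVP in the gas phase, in electronic energy, above the complex of the two partners.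

How far have the two forming bonds come at that saddle point, taken as a pair? At the transition state the two forming bonds stand, on average, at 28% of their change in bond order; under 40% counts as early and over 60% as late, so it is early; the per cent of the stretch measures something else, the place on the way. Which of the two, C3-C8 or N6-C9, is further along there? C3-C8 is further along than N6-C9 at the transition state. Do the two bonds change together or one after the other? Along the path C3-C8 changes before N6-C9. And where on the stretch does each reach the middle of its change? C3-C8 has made half of its change by 36% of the stretch of the path in which the bonds change, and N6-C9 has made half of its change by 67% of that stretch. The path has a single stage.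

The next point to read is again about C3-C8 and N6-C9. Next on the path, 76% of the way along the stretch of the path in which the bonds change, the electronic energy at B3LYP-D3(BJ)/def2-SVP in the gas phase lies 12.4 kcal/mol below the complex of the two partners; C3-C8 measures 1.59 Å (bond order 0.92), N6-C9 measures 2.04 Å (0.55). The point at 76% of that stretch is not the path's end: its energy stands 12.4 kcal/mol above the minimum at the product end of the path. The calculation assigns the step a -24.8 kcal/mol reaction energy at B3LYP-D3(BJ)/def2-SVP in the gas phase, in electronic energy, between the minima at the two ends of the path. For steps of this kind the more reliable ωB97M-V/def2-TZVP puts the reaction energy about 8 kcal/mol lower than B3LYP-D3(BJ)/def2-SVP does, which would make it about -33 kcal/mol for this step.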